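`C[C@H:5](c1cccc(Cl)c1)/[CH:8]=[CH:3]\[CH:1]=[CH2:9]`

One bond has to break and one has to form: H5-C5 breaks and H5-C9 forms. The hydrogen H5 starts on C5, the carbon that carries the methyl group and the chlorophenyl ring, and it ends on C9, the methylene end of the chain. The three carbons between them are rebonded in the same step: C5-C8 rises to a double bond, C3-C1 rises to a double bond, C8-C3 drops to a single bond and C1-C9 drops to a single bond. C9 thereby becomes a methyl group, and C5 becomes an alkene carbon. The whole change, with its labels, is `C[C@H:5](c1cccc(Cl)c1)/[CH:8]=[CH:3]\[CH:1]=[CH2:9]>>C/[C:5](c1cccc(Cl)c1)=[CH:8]/[CH:3]=[CH:1]\[CH3:9]`.

The same bonds change on both paths, so the fork lies in the name of each path and in the structures it joins. On the ZZ-alkenes path, `[CH2:9]=[CH:1]/[CH:3]=[CH:8]\[C@H:5](C)c1cccc(Cl)c1` goes to `[CH3:9]/[CH:1]=[CH:3]\[CH:8]=[C:5](\C)c1cccc(Cl)c1`. On the EZ-alkenes path, `[CH2:9]=[CH:1]/[CH:3]=[CH:8]\[C@@H:5](C)c1cccc(Cl)c1` goes to `[CH3:9]/[CH:1]=[CH:3]\[CH:8]=[C:5](/C)c1cccc(Cl)c1`. The drawn reactants are mirror images, but the configuration drawn at C5 is arbitrary: either enantiomer can take either path. The drawn products differ in the arrangement about C5-C8, and about C3-C1 they are drawn alike.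

Three questions are open. How far have H5-C5 and H5-C9 come at each transition state? How high is each barrier? Can one path be named over the other?

Progress along a bond needs a scale, and here the bond orders are of Wiberg's kind, in the IAO basis, at B3LYP-D3(BJ)/def2-SVP. Follow the ZZ-alkenes path to its saddle point, where H5 is in transit from C5 to C9: at the ZZ-alkenes transition state, H5-C5 and H5-C9 are about equally far along. The EZ-alkenes path comes next, with the same two bonds to read: at the EZ-alkenes transition state, H5-C5 and H5-C9 are about equally far along.

Now for the height of the two saddle points. The level is ωB97M-V/def2-TZVP//B3LYP-D3(BJ)/def2-SVP in the gas phase and the energies are given in electronic energy, unless something else is named; a barrier is counted from the reactant at its lowest located minimum. In the calculation, the barrier in electronic energy above the reactant at its lowest located minimum at ωB97M-V/def2-TZVP//B3LYP-D3(BJ)/def2-SVP in the gas phase on the ZZ-alkenes path, 37.9 kcal/mol, and that on the EZ-alkenes path, 37.1 kcal/mol, are about the same. Set side by side, the barrier in electronic energy above the reactant at its lowest located minimum at ωB97M-V/def2-TZVP//B3LYP-D3(BJ)/def2-SVP in the gas phase of the EZ-alkenes path and that of the ZZ-alkenes path lie 0.8 kcal/mol apart, which counts as about the same. On the choice between the two, the EZ-alkenes path and the ZZ-alkenes path lie too close to name a winner.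

What, then, sets the two transition states apart? Taking the bonds that carry H5 and the balance between them, the two paths are about the same in the mean share of their change in bond order that the two forming and breaking bonds have made, the share of its change in bond order that H5-C9 has made, the share of its change in bond order that H5-C5 has made and the synchronicity, all at the transition state. Next is the place of each saddle point along its path: the transition state is central in both paths.

The two ends of each reaction remain to be compared, from reactant to product, and here the reaction energy in electronic energy between the separate, relaxed molecules of the two sides at ωB97M-V/def2-TZVP//B3LYP-D3(BJ)/def2-SVP in the gas phase on the ZZ-alkenes path, -4.8 kcal/mol, and that on the EZ-alkenes path, -4.7 kcal/mol, are about the same. One last pair of barriers comes from the method that supplied the geometries, and the reader may set it beside the pair above: the barrier in electronic energy above the reactant at its lowest located minimum at B3LYP-D3(BJ)/def2-SVP in the gas phase on the ZZ-alkenes path, 33.4 kcal/mol, and that on the EZ-alkenes path, 32.7 kcal/mol, are about the same.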